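`CCOC(=O)C/[C:3]([CH2:6]C(=O)OCC)=[O+:2]/[O-:5]>>CCOC(=O)C/[C:3](=[CH:6]\C(=O)OCC)[O:2][OH:5]` is the ethoxycarbonyl member, and `O=CC/[C:3]([CH2:6]C=O)=[O+:2]/[O-:5]>>O=CC/[C:3](=[CH:6]\C=O)[O:2][OH:5]` is the formyl member.

The two reactions drawn here belong to one class: read from left to right, each is a 1,4-shift of a hydrogen from the syn alkyl group of a carbonyl oxide to its end oxygen.

Same in both: the core is the carbonyl oxide unit, with C3 doubly bonded to O2, O2 carrying the positive charge, and O5 bonded to O2 and carrying the negative charge. C3 holds two carbon arms. C6 is the syn arm, and it carries H6, a second hydrogen and the varied group. The other arm starts at an unlabelled methylene carbon, and none of its bonds change as drawn.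

The moving atom is H6: H6-O5 forms and H6-C6 breaks. That makes one bond formed and one broken. In the same step, C6-C3 rises to a double bond and C3-O2 drops to a single bond, and the formal charges on O2 and O5 are gone.

The change between the two: the ethoxycarbonyl member has an ethoxycarbonyl group on C6, and the formyl member has a formyl group there. Either way, the group is bonded through its carbonyl carbon directly to C6, an atom that loses a bond to hydrogen, so it sits on a reacting atom. The unlabelled arm carries the same group as C6 within each member.

Both products are neutral alkenyl hydroperoxides, with O2, O5 and H6 as a chain on C3: `CCOC(=O)/C=C(\CC(=O)OCC)OO` from the ethoxycarbonyl member and `O=C/C=C(\CC=O)OO` from the formyl member.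

For either member a barrier is the height above the reactant at its lowest located minimum; the kind of energy and the level stay the same throughout: electronic energy, at B3LYP-D3(BJ)/def2-SVP; both media use one set of geometries, optimised in the gas phase; two barriers that lie 1.0 kcal/mol or less apart count as too close to call.

The ethoxycarbonyl member's barrier stands at 11.8 kcal/mol and the formyl member's at 9.9 kcal/mol in the gas phase; between the two lies a gap of 1.9 kcal/mol, the formyl member being the lower.

In a conductor-like polarizable continuum model of toluene, the ethoxycarbonyl member has a barrier of 12.8 kcal/mol and the formyl member one of 11.8 kcal/mol; at 1.0 kcal/mol apart the two are too close to call.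

Going from the gas phase to the conductor-like model of toluene, the barrier of the ethoxycarbonyl member moves by +1.0 kcal/mol, that of the formyl member by +1.9 kcal/mol; the gap between the two, counted as the formyl member's barrier less the ethoxycarbonyl member's, changes from -1.9 kcal/mol to -1.0 kcal/mol, by 0.9 kcal/mol.

For the 82 pairs counted in this class, which 38 reactions make up, the median size of a barrier's move is 1.1 kcal/mol, that of a gap's move 0.4 kcal/mol; 1.0 kcal/mol or less is the move of eight gaps in ten; 54 of the pairs have a gap that is called in the gas phase: in the conductor-like model of toluene the order is kept in 48 of these, turned round in none and too close to call in 6; the count takes in this pair too.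

Where a further pair of the class comes in, carry the gap over from the gas phase to the conductor-like model of toluene unchanged and allow 1.0 kcal/mol, which covers eight cases of ten; against a gap's 0.4 kcal/mol, a barrier's own median move is 1.1 kcal/mol: twice as much or more; none of these numbers says how accurate the continuum model is.

This pair's gap moves by 0.9 kcal/mol, within the allowance of 1.0 kcal/mol; the order of the two is called in the gas phase and too close to call in the conductor-like model of toluene.

How often such an estimate holds was counted on some computed cases of the class; for further cases it may hold less often.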